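How high a barrier stands between the radical carbon of an aryl ring and the double bond of the allyl group on the neighbouring oxygen? The step as drawn: `COc1cc(-c2n(-c3ccc(c(OC[CH:9]=[CH2:6])[c:1]3)OC)cnn2)cc(OC)c1OC>>c12OC[C@@H:9]([CH2:6])[c:1]2c(-n2cnnc2-c2cc(OC)c(OC)c(c2)OC)ccc1OC`. The step is a closure of a five-membered ring by an aryl radical onto an allyl group.

Before trusting any answer, read the drawing. In the reactant, C1 carries the unpaired electron. It stands between the ring carbon that bears the allyloxy oxygen and the ring carbon that bears a triazole nitrogen. The triazole in turn bears an aryl ring with three methoxy groups. C9 is the inner alkene carbon, joined to the oxygen through one methylene group, and C6 is the terminal methylene. One bond forms, C9-C1, and none breaks. C6-C9 falls to a single bond, and in the product C6 carries the unpaired electron.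

What has to be known next? How far apart are C9 and C1 in the transition structure, and what has become of C6-C9 there? The calculation returns a C9-C1 separation of 2.43 Å at the saddle point, with C6-C9 measuring 1.34 Å in the transition structure. Those two lengths need their references. The alkene unit of the reactant has a C6-C9 separation of 1.32 Å at the start of the path. The closed ring has C9-C1 at 1.52 Å at the path's end, beside C6-C9 of length 1.48 Å at the path's end.

One question remains from the opening: what does the climb cost? Energies and coordinates were obtained with a neural network potential, OrbMol v2. For the energies, gas-phase free energy (298 K and 1 atm, low modes after Grimme) is meant, measured from the reactant-side minimum. The closure has a barrier that comes to 1.5 kcal/mol. And where does the step finish? It comes with a -35.3 kcal/mol reaction energy from one end of the path to the other. The barrier rests on a single initial conformer. The potential was fitted to ωB97M-V with def2-TZVPD.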